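I keep seeing several barriers quoted for one transition state, so which number is "the barrier" of this step?

Start with the bonds in `Clc1ccc([C:8]#[N+:9][S-:2])cc1.CC(=O)[C:6]#[CH:5]>>CC(=O)[c:6]1[s:2][n:9][c:8](-c2ccc(Cl)cc2)[cH:5]1`: C8-C5 and S2-C6 are the new bonds. The carbon-nitrogen triple bond and the carbon-carbon triple bond of the reactants both end up inside the ring of the product. No bond breaks. S2 and C8 are the atoms on either side of N9, and they are the two that reach out to the alkyne. S2 ends up on C6, the carbon bearing the acetyl group, and C8 ends up on C5, the carbon bearing hydrogen. The product has a five-membered ring. As drawn, from left to right, this step is a 1,3-dipolar cycloaddition of a nitrile sulfide to an alkyne.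

Now your question can be put properly. How high does the saddle point stand? Measured from where? And does the number stay the same when the same structures go to another level of theory?

For the baseline, unless something else is named, an energy here is an electronic energy at ωB97M-V/def2-TZVP on geometries from B3LYP-D3(BJ)/def2-SVP in the gas phase, and a barrier is counted from the separated molecules. On that footing the calculation gives a barrier of 7.7 kcal/mol in electronic energy above the separated molecules at ωB97M-V/def2-TZVP//B3LYP-D3(BJ)/def2-SVP in the gas phase.

From where else can the count begin? The same saddle point carries a barrier of 16.1 kcal/mol in electronic energy above the complex of the two partners at ωB97M-V/def2-TZVP//B3LYP-D3(BJ)/def2-SVP in the gas phase. The distance between these two zeros is a number worth having as well. Counted from the complex of the two partners the barrier in electronic energy at B3LYP-D3(BJ)/def2-SVP in the gas phase is 10.8 kcal/mol higher than counted from the separated molecules. Keep basis-set superposition in mind: with a double-zeta basis, partners that sit close use each other's basis functions, so the complex and the saddle point both come out a few kcal/mol too low relative to the separated molecules.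

Next, the structures stay as they are and only the method changes. Keeping the structures of the saddle point and of the minima on both sides as B3LYP-D3(BJ)/def2-SVP gave them, the barrier in electronic energy above the separated molecules in the gas phase is 3.0 kcal/mol at B3LYP-D3(BJ)/def2-SVP, 11.0 kcal/mol at B3LYP/6-31G(d), 7.8 kcal/mol at M06-2X/6-31G(d), 7.3 kcal/mol at ωB97X-D/def2-SVP and 7.7 kcal/mol at ωB97M-V/def2-TZVP. Each of those values can also be read as a shift from the level that produced the geometries. Along the row, in electronic energy in the gas phase, the change from B3LYP-D3(BJ)/def2-SVP to B3LYP/6-31G(d)//B3LYP-D3(BJ)/def2-SVP raises the barrier, counted from the separated molecules, by 7.9 kcal/mol. Moving on, in electronic energy in the gas phase, the change from B3LYP-D3(BJ)/def2-SVP to M06-2X/6-31G(d)//B3LYP-D3(BJ)/def2-SVP raises the barrier, counted from the separated molecules, by 4.8 kcal/mol. Then, in electronic energy in the gas phase, the change from B3LYP-D3(BJ)/def2-SVP to ωB97X-D/def2-SVP//B3LYP-D3(BJ)/def2-SVP raises the barrier, counted from the separated molecules, by 4.2 kcal/mol.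

So each of these is a correct barrier for one saddle point, provided its zero and its level are named with it. Where does the step lead? The path closes with a -74.1 kcal/mol reaction energy in electronic energy between the minima at the two ends of the path at B3LYP-D3(BJ)/def2-SVP in the gas phase. The calculation finds a -82.1 kcal/mol reaction energy in electronic energy between the minima at the two ends of the path at ωB97M-V/def2-TZVP//B3LYP-D3(BJ)/def2-SVP in the gas phase.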